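`C[C:3]#[N+:1][CH2-:4].C[C:8]#[C:2]c1cccc([N+](=O)[O-])c1>>C[C:3]1=[N:1][CH2:4][C:2](c2cccc([N+](=O)[O-])c2)=[C:8]1C`

`[CH:3]#[N+:1][CH2-:4].C[C:8]#[C:2]c1cccc([N+](=O)[O-])c1>>C[C:8]1=[C:2](c2cccc([N+](=O)[O-])c2)[CH2:4][N:1]=[CH:3]1`

One class holds both reactions shown: taken from left to right as drawn, either one is a 1,3-dipolar cycloaddition of a nitrile ylide to an alkyne.

Both the methyl member and the hydrogen member start from the same alkyne: C8 carries a methyl group and C2 carries a phenyl ring, with a nitro group meta to the alkyne. This alkyne is one of the two molecules on the left-hand side of each reaction. The other is the nitrile ylide, a chain of three atoms, C3, N1 and C4, with a carbon-nitrogen triple bond, a formal plus charge on N1 and a formal minus charge on the methylene carbon C4. The right-hand side of each reaction is one molecule with a five-membered ring that holds one nitrogen atom. Two bonds form, the same two in both members: C3-C8 and C4-C2. No pair of bonded atoms comes apart. The C8-C2 triple bond of the alkyne is drawn as a double bond in the ring, and the carbon-nitrogen triple bond of the ylide is drawn as a double bond in the ring as well. The formal charges on N1 and C4 are gone from the drawing. The one group that is changed sits on C3: a methyl group in the methyl member, a hydrogen atom in the hydrogen member. C3 is itself an atom whose bonds change. On the left-hand side the group stands on the end of the ylide chain, and on the right-hand side it stands on the ring carbon between N1 and C8.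

Right-hand side less left-hand side, taken between the separate, relaxed molecules of the two sides: that is either member's reaction energy; only the medium changes; the reaction energies stay electronic and at B3LYP-D3(BJ)/def2-SVP; which member has the lower, that is the more negative, reaction energy is said only for differences above 1.0 kcal/mol; the four numbers rest on the structures optimised in the gas phase.

In the gas phase the methyl member shows a reaction energy of -91.3 kcal/mol, the hydrogen member one of -90.0 kcal/mol; the two differ by 1.3 kcal/mol, with the methyl member the lower.

Taken in a conductor-like polarizable continuum model of acetonitrile, the reaction energy is -91.3 kcal/mol in the methyl member's case and -89.7 kcal/mol in the hydrogen member's: the methyl member is lower in reaction energy by 1.6 kcal/mol.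

On paper, the hydrogen member's reaction forwards and the methyl member's backwards add up to an exchange, whose energy is the hydrogen member's reaction energy less the methyl member's.

From the gas phase to the conductor-like model of acetonitrile, 0.0 kcal/mol is the shift of the methyl member's reaction energy and +0.3 kcal/mol that of the hydrogen member's; the difference between the two changes by 0.3 kcal/mol, from +1.3 kcal/mol to +1.6 kcal/mol.

Within the class (175 counted pairs from 187 reactions), the median sizes are 1.0 kcal/mol for the shift of a reaction energy and 0.3 kcal/mol for the change of a difference; in eight pairs out of ten the change stays at 0.6 kcal/mol or less; of 99 pairs with a lower member in the gas phase, that member is still the lower in the conductor-like model of acetonitrile in 87, the other one in none, and the call is too close in 12; that count includes this pair.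

If the pair is a new one of this class, the difference in the conductor-like model of acetonitrile can be put equal to the one in the gas phase, a rule that is off by 0.6 kcal/mol or less eight times out of ten; in 87 of the 99 ranked pairs the lower member stays the same; one reaction energy alone shifts by 1.0 kcal/mol in the median, at least double the 0.3 kcal/mol of a difference; the accuracy of the continuum model is not what these counts test.

The rule, applied to this pair, misses by 0.3 kcal/mol, within the 0.6 kcal/mol allowed; in the gas phase as in the conductor-like model of acetonitrile, the lower reaction energy belongs to the methyl member.

How often such an estimate holds was counted on some computed cases of the class; for further cases it may hold less often.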